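`CCC(=O)[C:1]1=[CH:6][C@H:4](OC)[C:7]1=O`

I read a drawing like this the way I read any substrate before weighing it out: what hangs where. The reactant has a four-membered ring. Going round it, the ring atoms are C1, C6, C4 and C7. C1 carries a propanoyl arm, which is an open-chain ketone, and has a double bond to C6. C6 carries only a hydrogen. C4 carries the methoxy group and a hydrogen, and it is the one stereocentre in the molecule. C7 is the ring ketone carbon, with C1 on one side and C4 on the other.

Drawn out, the step is `CCC(=O)[C:1]1=[CH:6][C@H:4](OC)[C:7]1=O>>CCC(=O)[C:1](/[CH:6]=[CH:4]\OC)=[C:7]=O`.

The step drawn here, read from left to right, is an electrocyclic ring opening of a cyclobutenone to a vinylketene.

Reading the two sides against each other, one bond breaks: C7-C4, the ring bond between the ketone carbon and the carbon with the methoxy group. C1-C6 drops to a single bond. C6-C4 rises to a double bond. C7-C1 rises to a double bond, and that gives the ketene unit on C1. The stereocentre at C4 is gone in the drawn product, and the methoxy group stays on C4. The propanoyl arm stays on C1.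

The drawing leaves open the height of the climb and the place of the transition state on the path. For the energies, unless something else is named, an energy here is an electronic energy at B3LYP-D3(BJ)/def2-SVP in the gas phase and a barrier is counted from the minimum at the reactant end of the path. For the bonds, by bond order is meant the Wiberg bond order in the IAO basis, by charge the IAO charge.

The bond to watch is C7-C4. 3% into the stretch of the path in which the bonds change, the electronic energy at B3LYP-D3(BJ)/def2-SVP in the gas phase stands at 10.6 kcal/mol above the minimum at the reactant end of the path; C7-C4 is 1.70 Å long (bond order 0.83).

Where does the transition state lie? The transition state comes at 48% of the stretch of the path in which the bonds change.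

How high is it? The calculation puts the climb at a barrier of 27.9 kcal/mol in electronic energy above the minimum at the reactant end of the path at B3LYP-D3(BJ)/def2-SVP in the gas phase. Beside that figure stands a barrier of 32.2 kcal/mol in electronic energy above the minimum at the reactant end of the path at ωB97M-V/def2-TZVP//B3LYP-D3(BJ)/def2-SVP in the gas phase.

How far has the breaking bond come at the transition state? Early or late is judged here by the bond order: the breaking bond has come 52% of its way at the transition state (early under 40%, late over 60%), which makes it central; the place on the way, in per cent of the stretch, is a second measure.

Where does C7-C4 reach the halfway mark? C7-C4 is half changed at 47% of the stretch of the path in which the bonds change.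

Along the path the bonds change in one stage.

What is left of C7-C4 on the other side of the saddle point? 73% into the stretch of the path in which the bonds change, the electronic energy at B3LYP-D3(BJ)/def2-SVP in the gas phase stands at 20.5 kcal/mol above the minimum at the reactant end of the path; C7-C4 is 2.26 Å long (bond order 0.20).

The point at 73% of that stretch is not the path's end: its energy stands 37.5 kcal/mol above the minimum at the product end of the path. For the step as a whole the calculation gives a reaction energy of -17.0 kcal/mol in electronic energy between the minima at the two ends of the path at B3LYP-D3(BJ)/def2-SVP in the gas phase.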